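The ring of atoms in which the bonds change is found by reading the labels of the reaction as drawn: `C[CH:2]=[N+:5]=[N-:9].NC(=O)[CH:3]=[CH2:7]>>C[C@@H:2]1[N:5]=[N:9][C@@H:3](C(N)=O)[CH2:7]1`. Which atoms are they? C2, N5 and N9 come from one molecule, C3 and C7 from the other, and at the saddle point these reacting atoms form a ring of five atoms.

As drawn, from left to right, this step is a 1,3-dipolar cycloaddition of a diazo compound to an alkene.

What are the two partners? The diazo compound is `C[CH:2]=[N+:5]=[N-:9]`, diazoethane. Its three reacting atoms form an open chain, C2, N5, N9, with a formal positive charge on N5 and a formal negative charge on N9. The alkene is `NC(=O)[CH:3]=[CH2:7]`, acrylamide, and its carbon-carbon double bond joins C3 and C7.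

What does each reacting atom carry? C2 bears a methyl group and one hydrogen. N5 and N9 bear no group at all: N5 stands between C2 and N9, and N9 is the end of the chain. C3 bears one hydrogen and the carboxamide group, whose carbonyl carbon is bonded directly to C3. C7 is a methylene end, with two hydrogens and no other group.

Which new bonds appear? Two bonds form, and each one joins the two molecules. C2-C7 forms between the carbon with the methyl group and the methylene end. N9-C3 forms between the end nitrogen and the carbon with the carboxamide group.

What becomes of the bonds already present? No bond is drawn as breaking. C2-N5 drops to a single bond, and C7-C3 drops to a single bond. N5-N9 is drawn as a double bond on both sides of the reaction.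

What comes out? The product is `C[C@H:2]1[CH2:7][C@H:3](C(N)=O)[N:9]=[N:5]1`, one molecule with a single five-membered ring. Going round that ring, the atoms run C2, N5, N9, C3, C7. The two nitrogens stand side by side and carry no formal charge any more. The methyl group stays on C2, the carboxamide group stays on C3, and the methylene carbon C7 links those two ring carbons. Both C2 and C3 are drawn as stereocentres.

At B3LYP-D3(BJ)/def2-SVP in the gas phase: electronic energies, counted from the complex of the two partners; a bond's progress is the share made of its change in Wiberg bond order between the path's two ends. 10.9 kcal/mol is the barrier, -31.3 kcal/mol the reaction energy. At the saddle point C2-C7 measures 2.17 Å (bond order 0.37) and N9-C3 measures 2.46 Å (bond order 0.21). There the two forming bonds have come 29% of their way on the mean; in its class, 657 steps computed alike, the median is 34% and eight of ten lie between 27% and 39%: this step lies inside that span. These steps split at their median reaction energy, -23.3 kcal/mol: the more downhill half has its saddle points at a median of 32%, the other half at 37%: in this class the bonds have come less far at the saddle points of the more downhill steps; this step is of the more downhill half. Three classes computed alike, in the order of their median reaction energies, each with that median and with the median of how far the bonds have come at its saddle points: 67 steps of the kind a diimide reduction of an alkyne: -89.5 kcal/mol, 15%; this step's own class, 657 steps: -23.3 kcal/mol, 34%; 632 steps of the kind an electrocyclic ring opening of a cyclobutenone to a vinylketene: -1.5 kcal/mol, 59%. Within 7 points of the median of this step's class: there lie eight of ten or more of its steps, and so much a next step of the class has to allow for; less far the more downhill that next step is. For steps of this kind the more reliable ωB97M-V/def2-TZVP puts the reaction energy about 8 kcal/mol lower than B3LYP-D3(BJ)/def2-SVP does, which would make it about -39 kcal/mol for this step. At ωB97M-V/def2-TZVP the median reaction energy for this step's class would be about -31 kcal/mol in place of -23.3 kcal/mol.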